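Notes to self on this one. Bonds to make in `[N-:9]=[N+:3]=[O:1].CC/[CH:7]=[CH:5]/C>>CC[C@@H:7]1[N:9]=[N:3][O:1][C@H:5]1C`: O1-C5 and N9-C7. None has to break outright.

Go through the drawing atom by atom. On the left, O1 is bonded to N3 and N3 to N9, a chain of three heavy atoms with the positive formal charge on N3 and the negative one on N9. On the alkene side, C5 and C7 share the double bond; C5 carries the methyl group and C7 the ethyl group. The two ends of the chain, O1 and N9, are the atoms that take on new partners, and N3 in the middle gets none. O1 goes to the methyl-bearing carbon, N9 to the ethyl-bearing one. C5-C7 drops to a single bond. O1-N3 drops to a single bond too. N9 and N3 are drawn doubly bonded on both sides of the arrow.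

The drawn product is a ring of five atoms, C5, C7, N9, N3 and O1, with no formal charge on any of them. C5 and C7 each keep their one hydrogen, and both are stereocentres in the drawn product, each with its hydrogen, its alkyl group, a ring carbon and a ring heteroatom.

As drawn, from left to right, this step is a 1,3-dipolar cycloaddition of nitrous oxide to an alkene.

Conventions for these notes: unless the sentence names something else, read every energy as electronic energy at B3LYP-D3(BJ)/def2-SVP in the gas phase and every barrier as measured from the complex of the two partners. Also, the bond orders are of Wiberg's kind, in the IAO basis.

Look at the distances from O1 to C5 and from N9 to C7: at 23% of the stretch of the path in which the bonds change, the electronic energy at B3LYP-D3(BJ)/def2-SVP in the gas phase is 22.6 kcal/mol above the complex of the two partners, with O1-C5 at 2.31 Å (bond order 0.14), N9-C7 at 2.23 Å (0.19).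

How high is the barrier on the way to this ring? The calculation finds a 26.6 kcal/mol barrier in electronic energy above the complex of the two partners at B3LYP-D3(BJ)/def2-SVP in the gas phase. Next to it stands a 30.8 kcal/mol barrier in electronic energy above the complex of the two partners at ωB97M-V/def2-TZVP//B3LYP-D3(BJ)/def2-SVP in the gas phase.

Where on the stretch in which O1-C5 and N9-C7 change does the transition state lie? 44% of the stretch of the path in which the bonds change lies before the transition state.

And going by the two forming bonds, is that transition state early, central or late? Early or late is judged here by the bond orders: on average the two forming bonds have come 39% of their way at the transition state (early under 40%, late over 60%), which makes it early; the place on the way, in per cent of the stretch, is a second measure.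

Along the path the bonds change in one stage.

Then the same two contacts, O1-C5 and N9-C7, again: at 95% of the stretch of the path in which the bonds change, the electronic energy at B3LYP-D3(BJ)/def2-SVP in the gas phase is 0.7 kcal/mol above the complex of the two partners, with O1-C5 at 1.60 Å (bond order 0.82), N9-C7 at 1.55 Å (0.92).

The point at 95% of that stretch is not the path's end: its energy stands 6.5 kcal/mol above the minimum at the product end of the path. The step has a -5.8 kcal/mol reaction energy in electronic energy between the minima at the two ends of the path at B3LYP-D3(BJ)/def2-SVP in the gas phase.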